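`C/[C:1](=[CH:6]/N)[NH:4][C:5](=O)O`

Four atoms form the ring in which the bonds change at the saddle point: C1, C6, C5 and N4. The step as drawn is `C/[C:1](=[CH:6]/N)[NH:4][C:5](=O)O>>[H]/[N:4]=[C:1](\C)[CH:6](N)[C:5](=O)O`.

What do the two structures ask of this ring? In the reactant, C1 carries a methyl group, is double-bonded to C6, which bears an amino group, and is singly bonded to N4. N4 in turn holds the carboxyl carbon C5. In the product, C5 is bonded to C6 and no longer to N4. So C5-C6 forms and N4-C5 breaks in the same step, while C1-C6 drops to a single bond and N4-C1 rises to a double bond. The carboxyl group has moved from nitrogen to carbon.

Where do the structures behind the energies come from? The saddle point and the minima on both sides were optimised at B3LYP-D3(BJ)/def2-SVP in the gas phase. Every other level below is a single point on those geometries.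

How high is the saddle point? Energies are given in electronic energy at B3LYP-D3(BJ)/def2-SVP in the gas phase, unless something else is named, and a barrier is counted from the minimum at the reactant end of the path. The move of C5 from N4 to C6 meets a barrier in electronic energy above the minimum at the reactant end of the path at B3LYP-D3(BJ)/def2-SVP in the gas phase that comes to 67.8 kcal/mol.

And how do the two ends of the path stand to each other? The step as a whole comes with a 13.9 kcal/mol reaction energy in electronic energy between the minima at the two ends of the path at B3LYP-D3(BJ)/def2-SVP in the gas phase.

What does a second level give for the same structures? Take B3LYP/def2-SVP next, which differs from the geometry's own level in the dispersion term. With these energies the step shows a barrier in electronic energy above the minimum at the reactant end of the path at B3LYP/def2-SVP//B3LYP-D3(BJ)/def2-SVP in the gas phase that comes to 68.3 kcal/mol. Beside it stands a 14.7 kcal/mol reaction energy in electronic energy between the minima at the two ends of the path at B3LYP/def2-SVP//B3LYP-D3(BJ)/def2-SVP in the gas phase. What is the shift against the geometry's own level? In electronic energy in the gas phase, the change from B3LYP-D3(BJ)/def2-SVP to B3LYP/def2-SVP//B3LYP-D3(BJ)/def2-SVP moves the barrier, counted from the minimum at the reactant end of the path, by 0.5 kcal/mol, which counts as about the same.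

What remains is ωB97M-V/def2-TZVP, with another functional and another basis set, again as a single point on the same structures. What barrier and what reaction energy come from these energies? The step now shows a barrier in electronic energy above the minimum at the reactant end of the path at ωB97M-V/def2-TZVP//B3LYP-D3(BJ)/def2-SVP in the gas phase that comes to 66.7 kcal/mol. It comes with a 9.5 kcal/mol reaction energy in electronic energy between the minima at the two ends of the path at ωB97M-V/def2-TZVP//B3LYP-D3(BJ)/def2-SVP in the gas phase. And the shift against the geometry's own level? In electronic energy in the gas phase, the change from B3LYP-D3(BJ)/def2-SVP to ωB97M-V/def2-TZVP//B3LYP-D3(BJ)/def2-SVP lowers the barrier, counted from the minimum at the reactant end of the path, by 1.2 kcal/mol.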